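What has to be made and broken, between which labelled atoms, to turn the two molecules of `C/[N+:4]([CH2-:7])=[CH:3]\C#N.CC(=O)N[CH:5]=[CH2:6]>>CC(=O)N[C@@H:5]1[C@@H:3](C#N)[N:4](C)[CH2:7][CH2:6]1` into the ring on the right?

As drawn, from left to right, this step is a 1,3-dipolar cycloaddition of an azomethine ylide to an alkene.

Two bonds form, C3-C5 and C7-C6, and C5-C6 drops to a single bond. The double bond joining N4 to C3 in the ylide is a single bond on the product side. The ylide is an open chain of three atoms, C3, N4 and C7: N4 carries a formal positive charge and a methyl group, C7 is a methylene end with a formal negative charge, and C3 carries one hydrogen and a cyano group. The alkene has C5 and C6 as its two carbons: C5 carries one hydrogen and an acetamido group, bound through the amide nitrogen, and C6 is a methylene end. The product is neutral, with no formal charges, and holds a saturated five-membered ring of N4, C3, C5, C6 and C7. C3 and C5 are stereocentres, each drawn with a defined configuration.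

The two levels differ in how the energy is computed, not in the structures: the geometries are those of B3LYP-D3(BJ)/def2-SVP; the comparison is of electronic energies in the gas phase; reaction energies are differences between the separate, relaxed molecules of the two sides.

This step's reaction energy is -54.3 kcal/mol at B3LYP-D3(BJ)/def2-SVP and -48.4 kcal/mol at B3LYP-D3(BJ)/def2-TZVP; that is a shift of +5.9 kcal/mol.

Over 449 counted steps of this class, the shift has its median at +6.7 kcal/mol; +5.9 kcal/mol to +8.0 kcal/mol holds eight of ten; this step, one of those counted, lies at the lower end of that span.

With a further step of this class in hand, its reaction energy at B3LYP-D3(BJ)/def2-SVP plus 6.7 kcal/mol stands for the one at B3LYP-D3(BJ)/def2-TZVP, usually to within 1.3 kcal/mol (how far that span reaches from its median); it is the shift's spread that the margin measures: how near either level comes to the true value is another matter.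

Applied to this step, the rule turns -54.3 kcal/mol into -47.6 kcal/mol (plus 6.7 kcal/mol), against -48.4 kcal/mol at B3LYP-D3(BJ)/def2-TZVP, 0.8 kcal/mol away, inside the margin.

How often such an estimate holds was counted on some computed cases of the class; for further cases it may hold less often.

With the geometries unchanged, a better level, ωB97M-V/def2-TZVP, gives this step a reaction energy of -62.6 kcal/mol.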